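Start with the groups on the reacting atoms, which you can read straight off the drawing: `[N-:3]=[N+:5]=[O:4].COC(=O)CC[C:1]#[CH:2]>>COC(=O)CC[c:1]1[n:3][n:5][o:4][cH:2]1`. As drawn, from left to right, this step is a 1,3-dipolar cycloaddition of nitrous oxide to an alkyne. What does each molecule bring? On the left, `[N-:3]=[N+:5]=[O:4]` is a chain of three atoms, N3, N5 and O4, with a formal negative charge on the end nitrogen N3 and a formal positive charge on the central N5. Its partner `[CH:2]#[C:1]CCC(=O)OC` is a terminal alkyne: C2 carries one hydrogen, while C1 carries a chain of two methylene groups that ends in a methyl ester group. What stands on the right? The product `COC(=O)CC[c:1]1[cH:2][o:4][n:5][n:3]1` has one new ring of five atoms, read round as C1, N3, N5, O4 and C2, and it carries no formal charge. Which bonds are new? There are two: O4-C2 forms, joining the oxygen end to the carbon with the hydrogen, and N3-C1 forms, joining the nitrogen end to the carbon with the chain. Which bonds are gone? The drawing cuts no connection between atoms. You see C2-C1 as a triple bond on the left and a ring bond on the right; O4-N5 and N5-N3 are drawn double on the left and are ring bonds on the right. All energies are electronic energies in the gas phase; both levels are run on one set of geometries, from B3LYP-D3(BJ)/def2-SVP; reaction energies are differences between the separate, relaxed molecules of the two sides. The reaction energy of this step is -46.6 kcal/mol at B3LYP-D3(BJ)/def2-SVP, -40.5 kcal/mol at B3LYP-D3(BJ)/def2-TZVP; the shift is +6.1 kcal/mol. Within the class, over 119 counted steps, the same change of level shifts the reaction energy by +5.8 kcal/mol in the median, by +5.3 kcal/mol to +6.3 kcal/mol in eight of ten; this step, one of those counted, lies inside that span. On a further step of the class, the estimate of the reaction energy at B3LYP-D3(BJ)/def2-TZVP is the value at B3LYP-D3(BJ)/def2-SVP plus 5.8 kcal/mol, give or take 0.5 kcal/mol (how far that span reaches from its median); the margin is on the shift between the two levels alone, not on how accurate either level is. Applied to this step, the rule turns -46.6 kcal/mol into -40.8 kcal/mol (plus 5.8 kcal/mol), where B3LYP-D3(BJ)/def2-TZVP gives -40.5 kcal/mol, 0.3 kcal/mol away, inside the margin; without the median shift the two values lie 6.1 kcal/mol apart.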